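What does "the barrier" mean for the step `C1CC[CH2:7][C:4](C2CC2)([N+:1](=[O:9])[O-:3])C1>>[O:9]=[N:1][OH:3].C1CC[CH:7]=[C:4](C2CC2)C1`, given that one saddle point can be quoted as several different numbers?

Three bonds have to be made or broken: H7-O3 forms, H7-C7 breaks and C4-N1 breaks. Read off the drawing, C4 is a ring carbon that carries both the nitro group and the cyclopropyl group. C7 is its ring neighbour and holds H7. O3 is the nitro oxygen with the formal negative charge, and N1 bears the formal positive charge. H7 therefore has to pass from C7 to O3, and the nitrogen leaves C4 with both its oxygens. C7-C4 rises to a double bond, so the six-membered ring stays closed and ends up as a cyclohexene that keeps the cyclopropyl group on the alkene carbon.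

As drawn, from left to right, this step is a five-centre loss of nitrous acid from a nitroalkane.

Three questions stand open once the structures are clear. From which point on the energy scale is the climb counted? How far does the number move when the same geometries are treated at other levels? And what happens to it when a surrounding medium is added?

A number needs a convention, so it is fixed here. Throughout, energies are given in electronic energy at ωB97M-V/def2-TZVP//B3LYP-D3(BJ)/def2-SVP in the gas phase and a barrier is counted from the reactant at its lowest located minimum, unless something else is named. On that footing the calculation arrives at a 44.7 kcal/mol barrier above the reactant at its lowest located minimum, in electronic energy at ωB97M-V/def2-TZVP//B3LYP-D3(BJ)/def2-SVP in the gas phase.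

Now the starting point. The reactant at its lowest located minimum is one zero. The path traced from the saddle point ends, on the reactant side, in a minimum that is a starting point of its own. Counted from there, the same saddle point has a 44.9 kcal/mol barrier above the minimum at the reactant end of the path, in electronic energy at ωB97M-V/def2-TZVP//B3LYP-D3(BJ)/def2-SVP in the gas phase.

Next comes the level of theory, where the structures stay fixed and the method for the energy is exchanged. Side by side, with the saddle point and the minima on both sides kept as optimised at B3LYP-D3(BJ)/def2-SVP, the barrier in electronic energy above the reactant at its lowest located minimum in the gas phase comes to 42.6 kcal/mol at B3LYP-D3(BJ)/def2-SVP, 51.2 kcal/mol at M06-2X/6-31G(d), 42.0 kcal/mol at PBE0-D3(BJ)/def2-TZVP, 43.9 kcal/mol at ωB97X-D/def2-TZVP and 44.7 kcal/mol at ωB97M-V/def2-TZVP.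

How far does each of these lie from the level at which the geometries were optimised? Taking them one by one, with B3LYP-D3(BJ)/def2-SVP as the reference, M06-2X/6-31G(d)//B3LYP-D3(BJ)/def2-SVP gives a barrier, counted from the reactant at its lowest located minimum, that is 8.6 kcal/mol higher, in electronic energy in the gas phase. Next, with B3LYP-D3(BJ)/def2-SVP as the reference, ωB97X-D/def2-TZVP//B3LYP-D3(BJ)/def2-SVP gives a barrier, counted from the reactant at its lowest located minimum, that is 1.3 kcal/mol higher, in electronic energy in the gas phase. For the third comparison, with B3LYP-D3(BJ)/def2-SVP as the reference, PBE0-D3(BJ)/def2-TZVP//B3LYP-D3(BJ)/def2-SVP moves the barrier, counted from the reactant at its lowest located minimum, by no more than 0.6 kcal/mol, in electronic energy in the gas phase: the two values count as about the same.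

The last thing varied is the surroundings, with the energies held at the level of the geometries. Two models of one solvent come first: at B3LYP-D3(BJ)/def2-SVP, in electronic energy, a conductor-like polarizable continuum model of acetonitrile in place of the gas phase lowers the barrier, counted from the reactant at its lowest located minimum, by 2.0 kcal/mol. Beside that stands the second model, and at B3LYP-D3(BJ)/def2-SVP, in electronic energy, the SMD (solvation model based on density) continuum model of acetonitrile in place of the gas phase lowers the barrier, counted from the reactant at its lowest located minimum, by 1.8 kcal/mol. For the other solvent, at B3LYP-D3(BJ)/def2-SVP, in electronic energy, the SMD (solvation model based on density) continuum model of toluene in place of the gas phase lowers the barrier, counted from the reactant at its lowest located minimum, by 1.2 kcal/mol.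

Where does the step lead, once the nitrous acid and the alkene have formed? The step ends with a reaction energy that comes to 14.4 kcal/mol between the minima at the two ends of the path, in electronic energy at ωB97M-V/def2-TZVP//B3LYP-D3(BJ)/def2-SVP in the gas phase. It also shows a reaction energy that comes to 17.1 kcal/mol between the minima at the two ends of the path, in electronic energy at B3LYP-D3(BJ)/def2-SVP in the gas phase.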